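What does the step `C[C:6]#[CH:2].Clc1ccccc1[S:1][OH:4]>>C[C:6](=[CH2:2])[S@:1](c1ccccc1Cl)=[O:4]` make and break, and between which atoms? The alkyne `[CH:2]#[C:6]C` carries a methyl group on C6 and a single hydrogen on C2, its terminal carbon. In the sulfenic acid `[OH:4][S:1]c1ccccc1Cl`, S1 bears an aryl ring with a chlorine on the ring carbon next to the one joined to S1, and S1 also bears O4, which holds H4.

As drawn, from left to right, this step is a syn addition of a sulfenic acid to an alkyne over five centres, giving the vinyl sulfoxide.

The right side has one molecule, the vinyl sulfoxide `[CH2:2]=[C:6](C)[S@@:1](=[O:4])c1ccccc1Cl`, in place of the two molecules on the left. Two bonds are new there: C6-S1, joining the sulfur to the methyl-bearing alkyne carbon, and C2-H4, on the terminal carbon. One bond is gone: O4-H4. H4 passes from O4 to C2, which becomes a methylene end with two hydrogens. C2-C6, a triple bond on the left, is drawn as a double bond on the right. The sulfur-oxygen bond, single in the acid, is drawn double in the sulfoxide. S1 has three bonded partners on the right, C6, O4 and the aryl ring, and the product is drawn with one defined configuration at S1. C6 bears the methyl group, S1 and the double bond to C2.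

All energies are electronic energies in the gas phase; each reaction energy is taken between the separate, relaxed molecules of the two sides; one set of geometries, optimised at B3LYP-D3(BJ)/def2-SVP, serves both levels. From B3LYP/def2-SVP to B3LYP-D3(BJ)/def2-SVP this step's reaction energy goes from -15.7 kcal/mol to -24.0 kcal/mol: a shift of -8.3 kcal/mol. For this class (339 counted steps), the shift has its median at -6.9 kcal/mol; -9.5 kcal/mol to -5.3 kcal/mol holds eight of ten; this step, one of those counted, lies inside that span. As to a further step of the class, the reaction energy at B3LYP-D3(BJ)/def2-SVP is estimated as the one at B3LYP/def2-SVP less 6.9 kcal/mol, allowing 2.6 kcal/mol, as far as that span reaches from the median; such a margin covers the move from one level to the other and says nothing of the error left at the second. For this step the rule yields -15.7 kcal/mol less 6.9 kcal/mol, that is -22.6 kcal/mol, where B3LYP-D3(BJ)/def2-SVP gives -24.0 kcal/mol; the difference, 1.4 kcal/mol, is inside the margin; if the 6.9 kcal/mol is left out, the gap comes to 8.3 kcal/mol.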